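The groups at the reacting atoms can be read straight off the drawn reaction, `CC(C)/[CH:1]=[S+:3]/[O-:9].Fc1cccc([CH:8]=[CH2:2])c1>>CC(C)[C@@H:1]1[S:3][O:9][C@H:8](c2cccc(F)c2)[CH2:2]1`. As drawn, from left to right, this step is a 1,3-dipolar cycloaddition of a sulfine (a thiocarbonyl oxide) to an alkene.

In the sulfine `CC(C)/[CH:1]=[S+:3]/[O-:9]`, C1 carries one hydrogen and an isopropyl group and is double-bonded to S3. S3 bears the formal positive charge and carries O9, the terminal atom of the unit C1, S3, O9, which bears the formal negative charge. Neither S3 nor O9 carries any further group, so the isopropyl group is the one substituent on this unit besides the hydrogen on C1. In the alkene `Fc1cccc([CH:8]=[CH2:2])c1`, the double bond C2-C8 has two different ends. C2 is a bare methylene end, whereas C8 carries one hydrogen and an aryl ring. That ring is a phenyl ring with a fluorine meta to the point of attachment, two ring bonds away from the carbon that holds C8.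

Two bonds form. C1-C2 joins the carbon end of the sulfine to the methylene end of the alkene, and O9-C8 joins the oxygen end to the aryl-bearing carbon. C1-S3 drops to a single bond, and C2-C8 drops to a single bond. S3-O9 is drawn as a single bond on both sides of the arrow.

The product `CC(C)[C@@H:1]1[S:3][O:9][C@H:8](c2cccc(F)c2)[CH2:2]1` holds a new saturated ring, C1, C2, C8, O9, S3, in which sulfur and oxygen are neighbours and neither bears a formal charge. The isopropyl group stands on C1, next to S3, and the aryl ring stands on C8, next to O9, with the methylene C2 linking the two; C1 and C8 are stereocentres, each drawn with a defined configuration.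

On geometries from B3LYP-D3(BJ)/def2-SVP throughout: electronic energies in the gas phase, with barriers from the separated molecules. This step's barrier is 4.0 kcal/mol at B3LYP-D3(BJ)/def2-SVP and 12.1 kcal/mol at B3LYP-D3(BJ)/def2-TZVP: it moves by +8.1 kcal/mol. Over 423 steps of the class, computed alike, that change has a median of +9.3 kcal/mol; its middle eight tenths run from +7.8 kcal/mol to +11.0 kcal/mol: this step lies inside that span. A next step of this class computed alike: its barrier at B3LYP-D3(BJ)/def2-SVP plus the class's median, give or take 1.7 kcal/mol, is what to expect at B3LYP-D3(BJ)/def2-TZVP: it held in eight of ten or more of these steps. On this step itself 4.0 kcal/mol with the median added gives 13.3 kcal/mol, 1.2 kcal/mol from the 12.1 kcal/mol at B3LYP-D3(BJ)/def2-TZVP: within that allowance.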